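`CCO[C:1]1=[CH:9][CH:4]=[CH:3][C:8](C)(C)[S:5]1>>CCO[C:1](/[CH:9]=[CH:4]\[CH:3]=[C:8](C)C)=[S:5]`

`C[C:1]1=[CH:9][CH:4]=[CH:3][C:8](C)(C)[S:5]1>>C[C:1](/[CH:9]=[CH:4]\[CH:3]=[C:8](C)C)=[S:5]`

As drawn, from left to right, either reaction is a six-electron ring opening of a 2H-thiopyran, in which the bond from sulfur to the saturated ring carbon breaks, to an open-chain thiocarbonyl compound with a cis middle double bond.

Common to both reactions is a six-membered ring of five carbons and one sulfur. S5 is bonded to C1 and to C8, which carries two methyl groups, and the ring runs on from C1 through C9, C4 and C3 back to C8. Its two double bonds are drawn at C9-C1 and C3-C4. One bond breaks, S5-C8, and none forms. S5-C1, C8-C3 and C4-C9 each rise to a double bond, and C3-C4 and C9-C1 each drop to a single bond. The one group that is changed stands on C1: the ethoxy member has an ethoxy group there, attached through its oxygen, and the methyl member has a methyl group. C1 belongs to neither end of the bond that breaks; it is the direct neighbour of S5, and S5-C1 and C9-C1 meet at it. Each product is an open chain with S5 at one end, on C1, and the two methyl groups at the other, on C8. On C1, the product of the ethoxy member keeps the ethoxy group and the product of the methyl member keeps the methyl group.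

A barrier means, for both members, the height above the reactant at its lowest located minimum; at 1.0 kcal/mol or less a gap counts as too close to call; the numbers compared are barriers at B3LYP-D3(BJ)/def2-SVP in the gas phase; one set of geometries, from B3LYP-D3(BJ)/def2-SVP, serves both kinds of energy, and the harmonic frequencies come from there too; the free energies are for 298.15 K, each molecule taken as an ideal gas at 1 atm.

The barriers in electronic energy are 16.4 kcal/mol for the ethoxy member and 24.4 kcal/mol for the methyl member, a gap of 8.0 kcal/mol with the ethoxy member as the lower.

The ethoxy member's barrier stands at 15.3 kcal/mol and the methyl member's at 22.3 kcal/mol in free energy: the ethoxy member has the lower one, by 7.0 kcal/mol.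

With the change of the kind of energy the ethoxy member's barrier moves by -1.1 kcal/mol and the methyl member's by -2.1 kcal/mol; the gap between the two, counted as the methyl member's barrier less the ethoxy member's, changes from +8.0 kcal/mol to +7.0 kcal/mol, by 1.0 kcal/mol.

Taking the counted pairs of the class together, 263 pairs of 242 reactions, barriers move by 1.6 kcal/mol in the median, gaps by 0.2 kcal/mol, each taken without its sign; in eight of ten pairs the gap moves by 0.7 kcal/mol at most; among the 160 pairs with a called gap in electronic energy the order is the same in free energy for 150, the other way round for none and too close to call for 10; this pair is among those counted.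

With a further pair of the class in view, what the gap is in electronic energy serves as the estimate in free energy, and 0.7 kcal/mol is what eight of ten keep within; against a gap's 0.2 kcal/mol, a barrier's own median move is 1.6 kcal/mol: twice as much or more; the 0.7 kcal/mol comes from the spread of the gaps' moves and holds nothing of the error of the harmonic treatment.

The gap of this pair moves by 1.0 kcal/mol, which lies beyond the 0.7 kcal/mol of eight in ten; the ethoxy member has the lower barrier in electronic energy and in free energy alike: the order holds.

How often such an estimate holds was counted on some computed cases of the class; for further cases it may hold less often.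

The electronic barriers are better taken from ωB97M-V/def2-TZVP, which on the same geometries gives 25.4 kcal/mol for the ethoxy member and 32.3 kcal/mol for the methyl member.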